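Which bonds go, and what is left, when this step runs from left to right: `C[c:6]1[n:3][n:1][n:9](-c2ccc(C#N)cc2)[n:7]1>>C[C:6]#[N+:7][N-:9]c1ccc(C#N)cc1.[N:3]#[N:1]`?

Two bonds have to break, C6-N3 and N9-N1, and both of them belong to the ring. As drawn, from left to right, this step is a loss of dinitrogen from a 2,5-disubstituted tetrazole to a nitrile imine.

Start with the reactant, `C[c:6]1[n:3][n:1][n:9](-c2ccc(C#N)cc2)[n:7]1`. Its ring has five members. Going around it, they are C6, N3, N1, N9 and N7, and N7 is joined back to C6. C6 is the one carbon of the ring and bears a methyl group. N9 is the substituted nitrogen of the ring and bears a phenyl ring with a cyano group para to N9. N3, N1 and N7 carry no substituent. N3 and N1 stand side by side in the ring, with C6 at one end of that pair and N9 at the other.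

Now read the change. When C6-N3 and N9-N1 break, the N3 and N1 pair is cut out of the ring at both of its ends. It leaves as `[N:3]#[N:1]`, with N1-N3 drawn as a triple bond, and N1 and N3 now bear each other alone. The other fragment is the open chain `C[C:6]#[N+:7][N-:9]c1ccc(C#N)cc1`. New in it are the triple bond C6-N7, a formal positive charge on N7 and a formal negative charge on N9. C6 now bears the methyl group and N7, while N9 bears N7 and the phenyl ring.

On geometries from B3LYP-D3(BJ)/def2-SVP throughout: electronic energies in the gas phase, with barriers from the minimum at the reactant end of the path. This step's barrier is 42.9 kcal/mol at M06-2X/def2-TZVP and 44.4 kcal/mol at ωB97M-V/def2-TZVP: it moves by +1.5 kcal/mol. Of its class 40 steps are computed alike: for them that move has a median of +1.3 kcal/mol, and eight of ten lie between +0.4 kcal/mol and +1.5 kcal/mol: this step lies at the upper edge of that span. A next step of this class computed alike: its barrier at M06-2X/def2-TZVP plus the class's median, give or take 0.9 kcal/mol, is what to expect at ωB97M-V/def2-TZVP: it held in eight of ten or more of these steps. On this step itself 42.9 kcal/mol with the median added gives 44.2 kcal/mol, 0.2 kcal/mol from the 44.4 kcal/mol at ωB97M-V/def2-TZVP: within that allowance.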